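Which bonds have to be made and broken here, atom by atom? Here is the reaction on the board: `COC(=O)[C:1](/[CH:6]=[CH:7]/c1ccncc1)=[N+:9]=[N-:5]>>COC(=O)[C:1]1=[CH:6][C@@H:7](c2ccncc2)[N:5]=[N:9]1`.

As drawn, from left to right, this step is a 1,5-electrocyclisation of a vinyldiazo compound to a 3H-pyrazole.

Go through it with me, starting with the new bond. C7-N5 forms. That is the single bond that forms, and you will find none that breaks outright: each of the other changes lies between atoms that are already joined.

Where do these two atoms sit? Look at the reactant, `COC(=O)[C:1](/[CH:6]=[CH:7]/c1ccncc1)=[N+:9]=[N-:5]`. C1 is the carbon of the diazo group. It is bonded to N9, and N9 is bonded to N5. On its other side C1 is bonded to C6, and C6 is doubly bonded to C7. You have a chain of five atoms, N5, N9, C1, C6, C7, with N9 carrying the formal plus charge and N5 the formal minus charge. The new bond joins the two ends of that chain.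

What happens along the rest of it? C7-C6 drops to a single bond. C6-C1 rises to a double bond, and C1-N9 drops to a single bond. N9-N5 is drawn double on both sides of the arrow, so the drawing by itself shows no change there.

And what do you get? The product is `COC(=O)[C:1]1=[CH:6][C@@H:7](c2ccncc2)[N:5]=[N:9]1`. It has a five-membered ring and bears no formal charges. Walk round the ring: C1, C6, C7, N5, N9, and back to C1.

What does this step carry at its reacting atoms? C1 bears a methyl ester group, attached through its carbonyl carbon, in both structures. C7 bears a pyridine ring, attached through the carbon opposite the ring nitrogen, and one hydrogen. C6 bears one hydrogen and nothing else. N5 and N9 carry no substituents at all. In the product C7 is the one saturated carbon of the ring, a stereocentre holding the hydrogen, the pyridine ring, C6 and N5. The ester group now stands on a ring carbon that is bonded to N9 on one side and to C6 on the other.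

How far a bond has come means the share that it has made of its change in Wiberg bond order between the path's two ends; energies are electronic, at B3LYP-D3(BJ)/def2-SVP, in the gas phase, counted from the minimum at the reactant end of the path.

This step's barrier is 28.2 kcal/mol and its reaction energy +8.7 kcal/mol.

The saddle point in numbers: C7-N5 2.16 Å (bond order 0.43).

The forming bond has come 41% of its way at the saddle point; the 58 steps of its class computed alike show a median of 41%, eight of ten between 38% and 43%: this step lies inside that span.

Up to a reaction energy of -2.4 kcal/mol, their median, these steps make up the half with the lower reaction energies, with saddle points at a median of 40%; the other half at 42%: in this class the bonds have come less far at the saddle points of the steps with the lower reaction energies; this step is of the half with the higher reaction energies.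

Three classes, computed alike and ordered by their median reaction energies, each with that median and, behind it, the median of how far the bonds have come at its saddle points: 3,848 steps of the kind a Diels-Alder reaction: -34.9 kcal/mol, 35%; 162 steps of the kind a [3,3]-sigmatropic rearrangement of an allylic cyanate or thiocyanate to an isocyanate or isothiocyanate: -29.8 kcal/mol, 38%; this step's own class, 58 steps: -2.4 kcal/mol, 41%. With the geometries unchanged, a better level, ωB97M-V/def2-TZVP, gives this step a reaction energy of -1.2 kcal/mol. At ωB97M-V/def2-TZVP the median reaction energy for this step's class would be about -9 kcal/mol in place of -2.4 kcal/mol.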